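The step is drawn as `O=C[C:7]([CH:5]=[CH2:6])=[CH2:3].Fc1ccc(C[CH:8]=[O:4])cc1>>O=C[C:7]1=[CH:5][CH2:6][C@@H:8](Cc2ccc(F)cc2)[O:4][CH2:3]1`. One molecule carries a formyl group on C7, the carbon that links the methylene end C3 with the vinyl unit of C5 and C6. The other is an aldehyde: C8 bears O4 as its double-bonded oxygen and, as its one carbon substituent, a benzyl group with a fluorine para on the ring. The formyl group thus stands on an inner carbon of the diene, and C3 and C6 carry hydrogen alone. Reading across the arrow, C6-C8 forms and C3-O4 forms; C8-O4 drops to a single bond, C7-C3 drops to a single bond and C6-C5 drops to a single bond, while C5-C7 rises to a double bond. The product holds a six-membered ring of C3, C7, C5, C6, C8 and O4. As drawn, from left to right, this step is a hetero-Diels-Alder reaction of a diene with a heterodienophile. At the transition state the reacting atoms form a ring of six atoms, and the shape is exo.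

How high is the saddle point of this step? Which of several correct numbers does that question call for, and how far apart do they lie? What follows is electronic energy at ωB97M-V/def2-TZVP on geometries from B3LYP-D3(BJ)/def2-SVP in the gas phase, with each barrier counted from the separated molecules, wherever nothing else is named. On that footing the step has a 20.9 kcal/mol barrier above the separated molecules, in electronic energy at ωB97M-V/def2-TZVP//B3LYP-D3(BJ)/def2-SVP in the gas phase.

The kind of energy comes up for inspection next. Its next rung is a 23.0 kcal/mol barrier above the separated molecules, in electronic energy with zero-point energy at ωB97M-V/def2-TZVP//B3LYP-D3(BJ)/def2-SVP in the gas phase, and the one behind it is a 22.0 kcal/mol barrier above the separated molecules, in enthalpy at ωB97M-V/def2-TZVP//B3LYP-D3(BJ)/def2-SVP in the gas phase. The free energy of activation is the difference in Gibbs energy between the transition state and the reactants in their standard state at a given temperature. The calculation places the step at a 37.3 kcal/mol barrier above the separated molecules, in free energy (harmonic, 1 atm) at ωB97M-V/def2-TZVP//B3LYP-D3(BJ)/def2-SVP in the gas phase. Beside it stands a 37.8 kcal/mol barrier above the separated molecules, in free energy (low modes after Grimme, 1 atm) at ωB97M-V/def2-TZVP//B3LYP-D3(BJ)/def2-SVP in the gas phase. The other standard state brings a 35.4 kcal/mol barrier above the separated molecules, in free energy (harmonic, 1 M) at ωB97M-V/def2-TZVP//B3LYP-D3(BJ)/def2-SVP in the gas phase and a 35.9 kcal/mol barrier above the separated molecules, in free energy (low modes after Grimme, 1 M) at ωB97M-V/def2-TZVP//B3LYP-D3(BJ)/def2-SVP in the gas phase. The same comparison can be made on the geometry's own level: at B3LYP-D3(BJ)/def2-SVP in the gas phase, free energy (harmonic, 1 atm) in place of electronic energy raises the barrier, counted from the separated molecules, by 16.4 kcal/mol.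

The geometries now stay as they are. Side by side, the barrier in electronic energy above the separated molecules in the gas phase, always with the saddle point and the minima on both sides as optimised at B3LYP-D3(BJ)/def2-SVP, comes to 14.9 kcal/mol at B3LYP-D3(BJ)/def2-SVP, 19.0 kcal/mol at B3LYP-D3(BJ)/def2-TZVP, 16.7 kcal/mol at M06-2X/6-31G(d) and 20.9 kcal/mol at ωB97M-V/def2-TZVP. In electronic energy in the gas phase, the change from B3LYP-D3(BJ)/def2-SVP to B3LYP-D3(BJ)/def2-TZVP//B3LYP-D3(BJ)/def2-SVP raises the barrier, counted from the separated molecules, by 4.1 kcal/mol. In electronic energy in the gas phase, the change from B3LYP-D3(BJ)/def2-SVP to M06-2X/6-31G(d)//B3LYP-D3(BJ)/def2-SVP raises the barrier, counted from the separated molecules, by 1.8 kcal/mol.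

The medium is the last thing varied in these calculations. At B3LYP-D3(BJ)/def2-SVP, in electronic energy, a conductor-like polarizable continuum model of acetonitrile in place of the gas phase raises the barrier, counted from the separated molecules, by 1.3 kcal/mol. At B3LYP-D3(BJ)/def2-SVP, in electronic energy, a conductor-like polarizable continuum model of toluene in place of the gas phase moves the barrier, counted from the separated molecules, by 0.7 kcal/mol: the two values count as about the same. At B3LYP-D3(BJ)/def2-SVP, in electronic energy, the SMD (solvation model based on density) continuum model of toluene in place of the gas phase moves the barrier, counted from the separated molecules, by 0.8 kcal/mol: the two values count as about the same.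

All of this concerns the road to `O=C[C:7]1=[CH:5][CH2:6][C@@H:8](Cc2ccc(F)cc2)[O:4][CH2:3]1`, whose ring holds the double bond C5-C7 and the ring oxygen O4. The step has a reaction energy of -21.8 kcal/mol between the minima at the two ends of the path, in electronic energy at B3LYP-D3(BJ)/def2-SVP in the gas phase. It also has a reaction energy of -23.2 kcal/mol between the minima at the two ends of the path, in electronic energy at ωB97M-V/def2-TZVP//B3LYP-D3(BJ)/def2-SVP in the gas phase.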